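The bonds to make in `C/[CH:5]=[CH:7]/[CH:3]=[CH:1]/CO.CNC(=O)[CH:9]=[CH2:6]>>CNC(=O)[C@@H:9]1[C@@H:1](CO)[CH:3]=[CH:7][C@@H:5](C)[CH2:6]1` are C5-C6 and C1-C9. C5-C7 and C3-C1 each drop to a single bond, C6-C9 drops to a single bond, and C7-C3 rises to a double bond. As drawn, from left to right, this step is a Diels-Alder reaction.

Which atoms carry which groups? In the labelled structures, C5 bears the methyl group, C1 the hydroxymethyl group and C9 the methylcarbamoyl group. The product is a six-membered ring in which C9 is bonded to C1 and C6 links C9 to C5.

What shape does the saddle point take? In the calculation, the reacting atoms form a ring of six atoms there, and the transition state is exo, with the methylcarbamoyl group as the reference group, and that group's carbonyl is s-cis to the reacting C6-C9 double bond. The saddle point and the minima on both sides were optimised at B3LYP-D3(BJ)/def2-SVP in the gas phase. Every other level in this account is a single point on those geometries.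

How high is the barrier at the level that found the geometry? One convention serves for the energies: unless something else is named, an energy here is an electronic energy at B3LYP-D3(BJ)/def2-SVP in the gas phase and a barrier is counted from the separated molecules. The calculation finds a barrier of 9.2 kcal/mol in electronic energy above the separated molecules at B3LYP-D3(BJ)/def2-SVP in the gas phase.

What do the single points say on the same structures? The first one brings a barrier of 22.3 kcal/mol in electronic energy above the separated molecules at B3LYP/6-31G(d)//B3LYP-D3(BJ)/def2-SVP in the gas phase. The second one brings a barrier of 11.9 kcal/mol in electronic energy above the separated molecules at PBE0-D3(BJ)/def2-TZVP//B3LYP-D3(BJ)/def2-SVP in the gas phase.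

And what separates the two sides of the step? The level of the geometry puts the step at a reaction energy of -45.9 kcal/mol in electronic energy between the separate, relaxed molecules of the two sides at B3LYP-D3(BJ)/def2-SVP in the gas phase. The first single point comes to a reaction energy of -34.4 kcal/mol in electronic energy between the separate, relaxed molecules of the two sides at B3LYP/6-31G(d)//B3LYP-D3(BJ)/def2-SVP in the gas phase. The second comes to a reaction energy of -48.4 kcal/mol in electronic energy between the separate, relaxed molecules of the two sides at PBE0-D3(BJ)/def2-TZVP//B3LYP-D3(BJ)/def2-SVP in the gas phase.

How far does each single point stand from the barrier at the level of the geometry? For the first, going from B3LYP-D3(BJ)/def2-SVP to B3LYP/6-31G(d)//B3LYP-D3(BJ)/def2-SVP, in electronic energy in the gas phase, raises the barrier, counted from the separated molecules, by 13.1 kcal/mol. For the second, going from B3LYP-D3(BJ)/def2-SVP to PBE0-D3(BJ)/def2-TZVP//B3LYP-D3(BJ)/def2-SVP, in electronic energy in the gas phase, raises the barrier, counted from the separated molecules, by 2.7 kcal/mol.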